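`c1cc(/[CH:7]=[CH:5]\[CH2:3][N:2]=[N+:9]=[N-:1])ccn1`

Look at the two ends of the three-carbon chain: a pyridine ring sits on C7 and an azide group sits on C3, and the C5-C7 double bond stands next to the ring. The step as drawn is `c1cc(/[CH:7]=[CH:5]\[CH2:3][N:2]=[N+:9]=[N-:1])ccn1>>c1cc([C@@H:7]([N:1]=[N+:9]=[N-:2])[CH:5]=[CH2:3])ccn1`. The step drawn here, read from left to right, is a [3,3]-sigmatropic shift of an allylic azide (Winstein rearrangement). Each side holds one molecule, and the two molecules are isomers. The reactant is a primary azide: C3 is a methylene carbon attached to N2, and the ring and C3 lie cis across the double bond. The azide chain runs N2, N9, N1, and the drawing puts the formal positive charge on N9 and the formal negative charge on N1, the free end. The product is a secondary azide, with the azide group on C7, the carbon that carries the ring. On the product side N1-C7 is a new bond and N2-C3 is gone. The azide is therefore attached through its former free end, and N2 is now the free end, with the formal negative charge. C3-C5 rises to a double bond and C5-C7 drops to a single bond in the same step, which leaves C3 as the terminal methylene of a vinyl group. C7 is a stereocentre in the product, drawn as one enantiomer. For both reaction energies the reactant side's energy is taken off the product side's: a difference between the reactant and the product, each at its lowest located minimum; energies, geometries and harmonic frequencies alike come from B3LYP-D3(BJ)/def2-SVP, gas phase; the class is one in which one molecule becomes another. This step's reaction energy: 3.8 kcal/mol in electronic energy, 3.1 kcal/mol with zero-point energy; the correction is -0.7 kcal/mol. The correction is a change in zero-point energy, the energy that every vibration keeps even at absolute zero: no molecule is gained or lost here, so the correction reflects stiffer or softer vibrations, not more or fewer of them. Leaving the class aside and counting all 14,077 computed steps in which one molecule becomes another, none larger than 26 non-hydrogen atoms, the correction has a median of 0.0 kcal/mol, and four in five lie between -0.9 kcal/mol and +1.8 kcal/mol; so a step of no known class is estimated by its electronic reaction energy unchanged, with 1.8 kcal/mol as the margin. Counting this class alone, 108 steps give a median correction of -0.5 kcal/mol, four in five between -0.9 kcal/mol and -0.3 kcal/mol; this step lies inside that range. On a further step of the class the estimate of the reaction energy with zero-point energy is its electronic reaction energy less 0.5 kcal/mol, give or take 0.4 kcal/mol (how far that range reaches from its median); neither margin says how accurate a reaction energy is at this level: each measures the spread of the correction. Here the rule by the count of molecules leaves 3.8 kcal/mol as it stands, and the calculation gives 3.1 kcal/mol: a gap of 0.7 kcal/mol, inside that rule's margin of 1.8 kcal/mol. With the class's median instead, 3.8 kcal/mol less 0.5 kcal/mol makes 3.3 kcal/mol, 0.2 kcal/mol away from the computed 3.1 kcal/mol, inside the class's margin of 0.4 kcal/mol; on this step the class's rule is the closer of the two.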